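`CCO[C@@:4]1(C)[O:1][O:2][O:5][CH2:8]1`

C4 of the ring bears an ethoxy group and a methyl group, and its ring neighbour C8 is a methylene with two hydrogens: `CCO[C@@:4]1(C)[O:1][O:2][O:5][CH2:8]1>>[O:5]=[CH2:8].CCO/[C:4](C)=[O+:1]/[O-:2]`. As drawn, from left to right, this step is a cycloreversion of a primary ozonide to a carbonyl oxide and a carbonyl compound. The reactant is one molecule, a five-membered ring of C4, O1, O2, O5 and C8, with the three oxygens in a row between the two carbons. C4 is a stereocentre as drawn. Two ring bonds break: C4-C8, which joins the two carbons, and O2-O5, which joins the middle oxygen to the oxygen on C8. The ring opens into two molecules. One is formaldehyde, where O5-C8 rises to a double bond. In the carbonyl oxide, C4-O1 rises to a double bond, O1 bears a formal positive charge and the end atom O2 a formal negative charge. Counted from the reactant at its lowest located minimum: electronic energies, gas phase, geometries from B3LYP-D3(BJ)/def2-SVP throughout. This step's barrier reads 27.1 kcal/mol at M06-2X/def2-TZVP and 25.7 kcal/mol at ωB97M-V/def2-TZVP, a move by -1.4 kcal/mol. Among the 31 steps of its class computed alike the median move is -1.4 kcal/mol; between -1.8 kcal/mol and -1.3 kcal/mol lie eight of ten: this step lies inside that span. For a next step of this class computed alike, add the class's median to its barrier at M06-2X/def2-TZVP and allow 0.4 kcal/mol either way for the barrier at ωB97M-V/def2-TZVP: it held in eight of ten or more of these steps. If nothing is added, this step's barrier at M06-2X/def2-TZVP is 1.4 kcal/mol off the one at ωB97M-V/def2-TZVP; adding the median gives 25.7 kcal/mol and leaves 0.0 kcal/mol: within the allowance. The 31 steps counted include this step. ωB97M-V/def2-TZVP puts the barriers of this class too high, and here B3LYP-D3(BJ)/def2-SVP happens to be the better guide: in the gas phase it gives this step an electronic barrier of 14.9 kcal/mol above the reactant at its lowest located minimum.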